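Start with the alcohol `COC(OC)[C@H:1](C)[OH:5]`. C1 carries a methyl group, the oxygen O5 with its hydrogen H5, and the hydrogen H1. Next door to C1 sits a carbon with two methoxy groups. The partner `C[N:8]=[CH2:9]` has a methyl group on N8, and C9 is a methylene end joined to N8 by a double bond. The whole step is drawn as `COC(OC)[C@H:1](C)[OH:5].C[N:8]=[CH2:9]>>COC(OC)[C:1](C)=[O:5].C[NH:8][CH3:9]`.

The step drawn here, read from left to right, is an uncatalysed transfer of two hydrogens from an alcohol to an imine.

Reading the drawing across, H1-C1 breaks and O5-H5 breaks. H1-C9 forms and H5-N8 forms. C1-O5 rises to a double bond, and C9-N8 drops to a single bond. Neither methoxy group takes part as drawn, and the methyl groups stay where they are. On the right, the alcohol carbon has become a carbonyl carbon, and N8 carries two methyl groups and the former H5.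

Anyone planning to run this has plain questions. How high is the climb? From what starting point is it counted? Does the figure stay put when the method changes?

For the figures that come, unless the sentence names something else, read every energy as electronic energy at ωB97M-V/def2-TZVP on geometries from B3LYP-D3(BJ)/def2-SVP in the gas phase and every barrier as measured from the separated molecules. The saddle point of this step carries a barrier that comes to 28.5 kcal/mol in electronic energy above the separated molecules at ωB97M-V/def2-TZVP//B3LYP-D3(BJ)/def2-SVP in the gas phase.

Counted a second way, the same saddle point carries a barrier that comes to 34.1 kcal/mol in electronic energy above the complex of the two partners at ωB97M-V/def2-TZVP//B3LYP-D3(BJ)/def2-SVP in the gas phase. As for the distance between the two zeros, counted from the complex of the two partners the barrier in electronic energy at B3LYP-D3(BJ)/def2-SVP in the gas phase is 9.8 kcal/mol higher than counted from the separated molecules. Keep basis-set superposition in mind: with a double-zeta basis, partners that sit close use each other's basis functions, so the complex and the saddle point both come out a few kcal/mol too low relative to the separated molecules.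

Now keep every atom where it is and swap the method alone. One set of structures, the saddle point and the minima on both sides as optimised at B3LYP-D3(BJ)/def2-SVP, gives a barrier in electronic energy above the separated molecules in the gas phase of 17.1 kcal/mol at B3LYP-D3(BJ)/def2-SVP, 15.7 kcal/mol at PBE0-D3(BJ)/def2-SVP, 26.2 kcal/mol at ωB97X-D/6-311+G(d,p) and 28.5 kcal/mol at ωB97M-V/def2-TZVP.

Each swap can also be set against the method that made the geometries. On the one comparison, going from B3LYP-D3(BJ)/def2-SVP to PBE0-D3(BJ)/def2-SVP//B3LYP-D3(BJ)/def2-SVP, in electronic energy in the gas phase, lowers the barrier, counted from the separated molecules, by 1.4 kcal/mol. On the other, going from B3LYP-D3(BJ)/def2-SVP to ωB97X-D/6-311+G(d,p)//B3LYP-D3(BJ)/def2-SVP, in electronic energy in the gas phase, raises the barrier, counted from the separated molecules, by 9.1 kcal/mol.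

That leaves the question of where the step leads. The step has a reaction energy of -5.7 kcal/mol in electronic energy between the minima at the two ends of the path at ωB97M-V/def2-TZVP//B3LYP-D3(BJ)/def2-SVP in the gas phase. The path has a reaction energy of -5.7 kcal/mol in electronic energy between the minima at the two ends of the path at B3LYP-D3(BJ)/def2-SVP in the gas phase.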